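`C[S@@:1]([CH2:2][C:3](C1CCC1)=[CH2:6])=[O:7]`

On the left, sulfur S1 carries a methyl group, the oxygen O7 and the methylene carbon C2, and C2 is bonded to C3, the middle carbon of an allyl unit, which bears a cyclobutyl group. Drawn with its labels, the step is `C[S@@:1]([CH2:2][C:3](C1CCC1)=[CH2:6])=[O:7]>>C[S:1][O:7][CH2:6][C:3](C1CCC1)=[CH2:2]`. As drawn, from left to right, this step is a [2,3]-sigmatropic rearrangement of an allylic sulfoxide or selenoxide (the Mislow-Evans type).

The starting material is an allylic sulfoxide with S1 double-bonded to O7, and its sulfur is drawn as a stereocentre. Its carbon-carbon double bond lies between C3 and C6. The two ends of the allyl unit, C2 and C6, are both unbranched methylene carbons, and the cyclobutyl group on C3 leaves that carbon with no hydrogen. The product is an open-chain sulfenate ester with no stereocentre as drawn: S1 has three neighbours on the left and two on the right, the methyl group and O7, and O7 is bonded to C6. Its alkene lies between C2 and C3, with C2 as the methylene end. The new bond on the product side is C6-O7, and the bond that is gone is C2-S1. C3-C2 rises to a double bond, C6-C3 drops to a single bond, and S1-O7 drops to a single bond.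

The energies are electronic, in the gas phase; one set of geometries, optimised at B3LYP-D3(BJ)/def2-SVP, serves both levels; each reaction energy is taken between the reactant and the product, each at its lowest located minimum. At B3LYP-D3(BJ)/def2-SVP this step's reaction energy is -6.9 kcal/mol; at B3LYP-D3(BJ)/def2-TZVP it is 5.8 kcal/mol; that is a shift of +12.7 kcal/mol; the reaction energy's sign turns between the two levels. Over 139 counted steps of this class, the same change of level shifts the reaction energy by +11.6 kcal/mol in the median, by +6.5 kcal/mol to +13.0 kcal/mol in eight of ten; among those counted, this step lies inside that span. With a further step of this class in hand, the class's rule gives that step's reaction energy at B3LYP-D3(BJ)/def2-TZVP as the one at B3LYP-D3(BJ)/def2-SVP plus 11.6 kcal/mol; 5.1 kcal/mol is the margin, as far as that span reaches from the median; the margin tells how well the one level can stand in for the other in this class, not how accurate either is. Worked on this step, -6.9 kcal/mol plus 11.6 kcal/mol makes 4.7 kcal/mol, against 5.8 kcal/mol at B3LYP-D3(BJ)/def2-TZVP; the two values lie 1.1 kcal/mol apart, inside the margin.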